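A: Look at the bonds in `C[c:9]1[n:1][n:3][n:2](N)[cH:7]1>>C[C:9](=[N+:1]=[N-:3])/[CH:7]=[N:2]/N`. N2-N3 breaks. N2-C7 and C9-N1 rise to double bonds, and C9-C7 drops to a single bond.

B: What does that do to the skeleton?

A: The reactant is a five-membered ring of C9, N1, N3, N2 and C7, with a methyl group on C9 and an amino group on N2. Once N2-N3 is lost, the ring is open. The product as drawn is a chain: N1 and N3 stand as a diazo group on C9, and the amino group stays on N2.

B: Where does the geometry come from?

A: The saddle point and the minima on both sides were optimised at B3LYP-D3(BJ)/def2-SVP in gas phase. Every other level here is a single point on those geometries.

B: Then two questions are open. How high is the barrier at each level, and how far does each level stand from the geometry's own?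

A: We begin at the geometry's own level, and the convention comes with it: barriers are counted from the minimum at the reactant end of the path; unless something else is named they are given in electronic energy, in the gas phase, at B3LYP-D3(BJ)/def2-SVP. The calculation gives a 31.5 kcal/mol barrier in electronic energy above the minimum at the reactant end of the path at B3LYP-D3(BJ)/def2-SVP in the gas phase. The step as a whole carries a reaction energy in electronic energy between the minima at the two ends of the path at B3LYP-D3(BJ)/def2-SVP in the gas phase that comes to 20.5 kcal/mol.

B: Now take the same basis set with the dispersion term left off. What comes out?

A: On the same geometries the calculation yields a 31.5 kcal/mol barrier in electronic energy above the minimum at the reactant end of the path at B3LYP/def2-SVP//B3LYP-D3(BJ)/def2-SVP in the gas phase. For the whole step it has a reaction energy in electronic energy between the minima at the two ends of the path at B3LYP/def2-SVP//B3LYP-D3(BJ)/def2-SVP in the gas phase that comes to 20.1 kcal/mol.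

B: And the dispersion term, taken alone?

A: At B3LYP-D3(BJ)/def2-SVP, in electronic energy, the D3(BJ) dispersion term moves the barrier, counted from the minimum at the reactant end of the path, by 0.1 kcal/mol, which counts as about the same.

B: Then a new name. What comes out for the barrier and the reaction energy on the same geometries?

A: Here the ring opening comes out with a 39.3 kcal/mol barrier in electronic energy above the minimum at the reactant end of the path at M06-2X/def2-TZVP//B3LYP-D3(BJ)/def2-SVP in the gas phase. The two ends are separated by a reaction energy in electronic energy between the minima at the two ends of the path at M06-2X/def2-TZVP//B3LYP-D3(BJ)/def2-SVP in the gas phase that comes to 24.4 kcal/mol. Going from B3LYP-D3(BJ)/def2-SVP to M06-2X/def2-TZVP//B3LYP-D3(BJ)/def2-SVP, in electronic energy in the gas phase, raises the barrier, counted from the minimum at the reactant end of the path, by 7.8 kcal/mol.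

B: One more remains. What are its numbers for the same saddle point?

A: The ring opening there carries a 38.9 kcal/mol barrier in electronic energy above the minimum at the reactant end of the path at ωB97M-V/def2-TZVP//B3LYP-D3(BJ)/def2-SVP in the gas phase. For the whole step the same geometries return a reaction energy in electronic energy between the minima at the two ends of the path at ωB97M-V/def2-TZVP//B3LYP-D3(BJ)/def2-SVP in the gas phase that comes to 27.1 kcal/mol. Going from B3LYP-D3(BJ)/def2-SVP to ωB97M-V/def2-TZVP//B3LYP-D3(BJ)/def2-SVP, in electronic energy in the gas phase, raises the barrier, counted from the minimum at the reactant end of the path, by 7.4 kcal/mol.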